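Two reactions to keep apart: `C[C:6](=[CH2:3])[C:2](C)=[O:1].C1C[CH:8]=[CH:9]O1>>C[C:6]1=[C:2](C)[O:1][C@H:8]2CCO[C@H:9]2[CH2:3]1` and `C[C:6](=[CH2:3])[CH:2]=[O:1].C1C[CH:8]=[CH:9]O1>>C[C:6]1=[CH:2][O:1][C@@H:8]2CCO[C@@H:9]2[CH2:3]1`.

The pair shown is made of two reactions of a single class: each time, from left to right as drawn, a hetero-Diels-Alder reaction of a heterodiene with an alkene.

Both left-hand sides share one partner: a five-membered ring holding one oxygen and a double bond between C8 and C9, with C9 attached to the ring oxygen. The other molecule is the heterodiene, the chain O1, C2, C6, C3, with double bonds C2-O1 and C3-C6 and a methyl group on C6. In both the acetyl member and the formyl member, the right-hand side is one molecule: a new six-membered ring of O1, C2, C6, C3, C9 and C8, fused to the five-membered ring along C9-C8. Two bonds are new, C3-C9 and O1-C8. C2-O1, C3-C6 and C9-C8 each drop to a single bond, and C6-C2 rises to a double bond.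

The group on C6 is what changes: acetyl in the acetyl member, formyl in the formyl member. The two groups part at C2, which bears a methyl group in the acetyl member and a hydrogen in the formyl member. C2 is itself an atom whose bonds change, so that methyl group or hydrogen stands directly on such an atom. On the left-hand side C2 is the carbonyl carbon; on the right-hand side it is a ring carbon, bonded to O1 and doubly bonded to C6, still bearing that methyl group or hydrogen.

Neither the level nor the medium changes: each number is a reaction energy at B3LYP-D3(BJ)/def2-SVP in the gas phase; two reaction energies within 1.0 kcal/mol of each other are too close to call; otherwise the more negative one is named as the lower; a reaction energy is, for both members, the difference between the separate, relaxed molecules of the two sides, left-hand side subtracted from right-hand side; neither kind of energy has structures of its own: structures and harmonic frequencies are those of B3LYP-D3(BJ)/def2-SVP; the conditions behind a free energy are an ideal gas at 1 atm for each molecule, and 298.15 K; two molecules end as one in both reactions: translation and rotation are given up for vibration, a loss of entropy that the free energy counts and the electronic energy does not.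

The reaction energies in electronic energy are -27.8 kcal/mol (the acetyl member) and -27.1 kcal/mol (the formyl member): a difference of 0.7 kcal/mol, too close to call.

Taken in free energy, the reaction energy is -9.3 kcal/mol in the acetyl member's case and -8.1 kcal/mol in the formyl member's, so that the acetyl member lies 1.2 kcal/mol lower.

On paper, the formyl member's reaction forwards and the acetyl member's backwards add up to an exchange, whose energy is the formyl member's reaction energy less the acetyl member's.

As the kind of energy changes, the acetyl member's reaction energy shifts by +18.5 kcal/mol, the formyl member's by +19.0 kcal/mol: the difference goes from +0.7 kcal/mol to +1.2 kcal/mol, a change of 0.5 kcal/mol.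

For 112 counted pairs from 141 reactions of the class, the median shift of a reaction energy is 19.0 kcal/mol in size, the median change of a difference 0.2 kcal/mol; eight in ten differences change by 0.4 kcal/mol or less; for the 76 pairs that can be ranked in electronic energy, the ranking in free energy is the same in 69, reversed in none and too close to call in 7; the pairs counted for the class include this pair.

On a further pair from this class, the difference in free energy can be put equal to the one in electronic energy, a rule that is off by 0.4 kcal/mol or less eight times out of ten; of the 76 ranked pairs the ranking survives in 69; for a single reaction energy the median shift is 19.0 kcal/mol: at least twice a difference's 0.2 kcal/mol; whether the harmonic treatment is right in itself, these counts do not say.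

The rule, applied to this pair, misses by 0.5 kcal/mol, outside the 0.4 kcal/mol allowed; the call is too close in electronic energy; in free energy the lower reaction energy belongs to the acetyl member.

How often such an estimate holds was counted on some computed cases of the class; for further cases it may hold less often.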